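In `[H]/N=[CH:4]\[CH:9]=N\[H].N[NH2:7]>>N=[CH2:9].[H]/N=[CH:4]\[NH:7]N`, H7-C9 and N7-C4 are the bonds to be made, and N7-H7 and C9-C4 the bonds to be broken. The steps of one class all share one pattern of changing bonds between the same elements; in this step a carbon-hydrogen bond forms, a carbon-nitrogen bond forms, a carbon-carbon bond breaks and a hydrogen-nitrogen bond breaks; the members are steps that start from two molecules, taken from a public data set and computed anew. Membership goes by the changing bonds and by which of them share an atom, not by what else the molecules bear; the largest member has 10 non-hydrogen atoms. The molecule that supplies the carbons, `[H]/N=[CH:4]\[CH:9]=N\[H]`, is the diimine of glyoxal, an open chain of four non-hydrogen atoms: nitrogen, C4, C9, nitrogen. A single bond joins C4 to C9. Each of these two carbons carries one hydrogen and a doubly bonded imine nitrogen, and each imine nitrogen bears one hydrogen. Its partner, `N[NH2:7]`, is hydrazine: two nitrogens joined by a single bond, each with two hydrogens. N7 is one of these nitrogens, and H7 is one of the two hydrogens on N7. No reactant or product carries a formal charge, and none contains a ring. The step has two reactants and two products. One product is methanimine, `[CH2:9]=N`, in which C9 now bears the former H7 beside its original hydrogen. The other is `[H]/N=[CH:4]\[NH:7]N`, in which C4 bears N7 where C9 stood, and N7 carries one hydrogen and the other nitrogen of the hydrazine. At the saddle point the reacting atoms H7, C9, C4 and N7 form a ring of four atoms. Measured from the separated molecules, the two barriers share one level, B3LYP-D3(BJ)/def2-SVP, which also gave geometries and harmonic frequencies; each gas counts as ideal, 1 atm, 298.15 K; in this class two molecules meet at the saddle point. To the electronic barrier are added the changes in zero-point energy and thermal enthalpy and the entropy term, which is minus the temperature times the change in entropy. The electronic barrier of this step, 59.0 kcal/mol, becomes 69.7 kcal/mol in free energy: the correction amounts to +10.7 kcal/mol. Taken alone the entropy term amounts to +12.2 kcal/mol; joining two freely moving molecules into one unit at the saddle point trades translation and rotation for vibration. Four in five of 88 counted steps of the class show a correction from +8.3 kcal/mol to +11.2 kcal/mol, median +9.7 kcal/mol; this step's correction lies inside that range. An estimate for a further step of the class: its electronic barrier and 9.7 kcal/mol on top, give or take 1.5 kcal/mol; at least four counted steps in five bear that out. On this step the rule predicts 68.7 kcal/mol, the calculation finds 69.7 kcal/mol, 1.0 kcal/mol away, inside the margin. B3LYP-D3(BJ)/def2-SVP puts this step's electronic barrier too low: on the same geometries ωB97M-V/def2-TZVP gives 66.1 kcal/mol.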